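Read as drawn, the reactant carries a methyl group on each of two carbons and a cyclopropyl group on a nitrogen: `C[C:9]#[N+:8][N-:6]/[C:2](C)=[N:4]/C1CC1>>C[c:9]1[n:8][n:6][c:2](C)[n:4]1C1CC1`. As drawn, from left to right, this step is a ring closure of an N-imidoyl nitrile imine to a 4H-1,2,4-triazole.

The reactant, `C[C:9]#[N+:8][N-:6]/[C:2](C)=[N:4]/C1CC1`, is an open chain whose backbone runs from C9 through N8, N6 and C2 to N4. N8 bears a formal positive charge and N6 a formal negative charge. C9 carries one methyl group and is joined to N8 by a triple bond. C2 carries the other methyl group and is joined to N4 by a double bond, and N4 carries the cyclopropyl group. The product, `C[c:9]1[n:8][n:6][c:2](C)[n:4]1C1CC1`, is a neutral molecule built on a five-membered ring, and every atom of the reactant's backbone is a member of that ring. One bond is new on the product side: C9-N4 forms, joining the methyl-bearing carbon at one end of the backbone to the cyclopropyl-bearing nitrogen at the other. As drawn, no pair of atoms bonded in the reactant stands apart in the product, and no bond is gone outright. C2-N4 drops to a single bond, N6-C2 rises to a double bond, and C9-N8 drops to a double bond. The formal charges on N8 and N6 are absent from the product as drawn.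

For both reaction energies the reactant side's energy is taken off the product side's: a difference between the reactant and the product, each at its lowest located minimum; the level is B3LYP-D3(BJ)/def2-SVP in the gas phase, for geometries and harmonic frequencies too; throughout this class one molecule becomes another; free energies are for ideal gases at 298.15 K, each species at 1 atm. The correction of this step is +6.3 kcal/mol: its reaction energy is -54.8 kcal/mol in electronic energy and -48.5 kcal/mol in free energy. Of this correction +1.5 kcal/mol is zero-point energy and thermal enthalpy and +4.8 kcal/mol the entropy term. For the 14,077 computed steps of whatever class in which one molecule becomes another, the largest with 26 non-hydrogen atoms, the middle one of the corrections is 0.0 kcal/mol; four in five stay between -1.7 kcal/mol and +2.8 kcal/mol; without a class to go by, the estimate is the electronic reaction energy itself, give or take 2.8 kcal/mol. For the 33 steps counted in this class alone the correction has a median of +4.6 kcal/mol and spans +4.1 kcal/mol to +6.1 kcal/mol in four cases of five; this step lies over that range. To estimate the reaction energy in free energy of a further step of this class, add 4.6 kcal/mol to its electronic reaction energy and allow 1.5 kcal/mol (how far that range reaches from its median); both margins are on the correction between the two kinds of energy, neither on the level's own error. This step by the coarser rule: -54.8 kcal/mol unchanged, against -48.5 kcal/mol from the calculation, a gap of 6.3 kcal/mol, outside that rule's margin of 2.8 kcal/mol. Worked with the class's median, -54.8 kcal/mol plus 4.6 kcal/mol comes to -50.2 kcal/mol, 1.7 kcal/mol from the computed -48.5 kcal/mol, outside the class's margin of 1.5 kcal/mol; of the two the class's rule lands nearer. With the geometries unchanged, a better level, ωB97M-V/def2-TZVP, gives this step an electronic reaction energy of -62.4 kcal/mol.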